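`C1CC1[C:8]#[N+:1][O-:4].N#C/[CH:6]=[CH:3]/Cl`

Start with the ring in which everything happens: C8, N1, O4, C3 and C6, five reacting atoms. Three of them come from `C1CC1[C:8]#[N+:1][O-:4]`, where C8 carries a cyclopropyl group and a triple bond to N1, and N1 carries O4 with its formal negative charge. The other two come from `N#C/[CH:6]=[CH:3]/Cl`, where C6 bears the cyano group and C3 bears chlorine. The product is `N#C[C@H:6]1[C:8](C2CC2)=[N:1][O:4][C@@H:3]1Cl`.

What has to change to get there? C8-C6 forms and O4-C3 forms; these two new bonds close the ring. As drawn, C8-N1 drops to a double bond and C6-C3 drops to a single bond.

A drawing tells nothing about heights or positions, so the open questions have to be put plainly. How high is the barrier? Where on the path does the transition state lie? Is there any resting place between the two ends? How far has each of the two new bonds come at a given place on the way?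

Before any number can be trusted, its meaning must be fixed. On the energies: what follows is electronic energy at B3LYP-D3(BJ)/def2-SVP in the gas phase wherever nothing else is named, with each barrier counted from the complex of the two partners. On the bonds: by bond order is meant the Wiberg bond order in the IAO basis, by charge the IAO charge.

Now the height. The top of the computed path gives a barrier in electronic energy above the complex of the two partners at B3LYP-D3(BJ)/def2-SVP in the gas phase that comes to 18.2 kcal/mol. Does a second method tell something else on the same geometry? It returns a barrier in electronic energy above the complex of the two partners at ωB97M-V/def2-TZVP//B3LYP-D3(BJ)/def2-SVP in the gas phase that comes to 19.1 kcal/mol.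

Where is that top? In the calculation, the transition state lies at 36% of the stretch of the path in which the bonds change. Judged by how far the bond changes have come, the transition state is early. As for a resting place, the path runs in one stage.

What do the two closing contacts look like there? The thing to inspect is the pair of distances from C8 to C6 and from O4 to C3, with their bond orders: at 36% of the stretch of the path in which the bonds change the electronic energy at B3LYP-D3(BJ)/def2-SVP in the gas phase is 18.2 kcal/mol above the complex of the two partners, with C8-C6 at 2.19 Å (bond order 0.30), O4-C3 at 2.18 Å (0.28).

The next place worth inspecting lies beyond the top, where the question is what has become of the same two contacts and of the energy. The computed path shows that at 51% of that stretch the energy is 15.2 kcal/mol, with C8-C6 at 2.02 Å (bond order 0.51), O4-C3 at 2.04 Å (0.45).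

Can each bond be given a single marker of its progress? For the carbon-carbon contact, C8-C6 is half changed at 49% of the stretch of the path in which the bonds change. For the oxygen-carbon contact, O4-C3 is half changed at 57% of that stretch.

What remains is the product end. Look there at whether the two distances have reached the lengths of ordinary ring bonds and at where the energy stands relative to the starting complex: at 97% of the stretch of the path in which the bonds change the electronic energy at B3LYP-D3(BJ)/def2-SVP in the gas phase is 23.5 kcal/mol below the complex of the two partners, with C8-C6 at 1.58 Å (bond order 0.92), O4-C3 at 1.52 Å (0.91).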